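Groups on the reacting atoms, read straight off the drawing: `Br[C:9]#[N+:2][O-:4].C[C:7](C)=[N:3]CC#N>>C[C:7]1(C)[O:4][N:2]=[C:9](Br)[N:3]1CC#N`. As drawn, from left to right, this step is a 1,3-dipolar cycloaddition of a nitrile oxide to an imine.

On the nitrile oxide the chain runs bromine, C9, N2, O4. C9 carries the bromine and is triple-bonded to N2. N2 carries the formal plus charge and O4 the formal minus charge, and O4 has no other neighbour besides N2. On the imine, C7 carries two methyl groups and no hydrogen, and it is double-bonded to N3. N3 carries a methylene group, and that methylene carries a cyano group. The cyano group stands one atom away from N3, and neither of its atoms has a label: it is a passenger in this step.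

Two bonds form. C9-N3 is a new bond, joining the carbon end of the nitrile oxide to the imine nitrogen. O4-C7 is the other new bond, joining the oxygen end of the nitrile oxide to the imine carbon. In the same step the C9-N2 triple bond as drawn becomes a double bond, and N3-C7 drops to a single bond. At the saddle point the reacting atoms form a ring of five atoms.

The product is a neutral five-membered ring, with the formal charges of the nitrile oxide gone from the drawing. In that ring C9 bears the bromine and a double bond to N2, C7 bears its two methyl groups and the new bond to O4, and N3 bears the cyanomethyl arm and three single bonds.

Geometries from B3LYP-D3(BJ)/def2-SVP; on them electronic energies in the gas phase, barriers from the separated molecules. Between B3LYP-D3(BJ)/def2-SVP and ωB97M-V/def2-TZVP this step's barrier moves by +5.5 kcal/mol: from 3.8 kcal/mol to 9.3 kcal/mol. The class's own record, 66 steps computed alike: a median move of +4.3 kcal/mol, eight of ten from +3.4 kcal/mol to +5.4 kcal/mol: this step lies over the upper end of that span. A next step of this class computed alike: its barrier at B3LYP-D3(BJ)/def2-SVP plus the class's median, give or take 1.1 kcal/mol, is what to expect at ωB97M-V/def2-TZVP: it held in eight of ten or more of these steps. For this step the sum did not come within the allowance: 8.1 kcal/mol, 1.2 kcal/mol from its barrier at ωB97M-V/def2-TZVP; taken as it is, the barrier at B3LYP-D3(BJ)/def2-SVP misses that at ωB97M-V/def2-TZVP by 5.5 kcal/mol; this step is itself among the 66 steps counted.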